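The forecaster could see only the drawing: `c12c(nc(Nc3ccccc3)nc2[nH]cn1)N1CCC[N:7](CC1)C.c1(ccc(cc1)F)[CH2:2][Br:3]>>C[N@@+:7]1([CH2:2]c2ccc(F)cc2)CCCN(c2nc(Nc3ccccc3)nc3[nH]cnc23)CC1.[Br-:3]`. It could also see which bonds change and what was being asked, but it saw no computed number. In the drawing the substrate has N7 in a seven-membered ring with a methyl group on it, and the fluorobenzyl bromide has C2 as a methylene carbon between the benzene ring and Br3. N7-C2 forms and C2-Br3 breaks. The drawing shows a halide displacement at carbon by a tertiary amine.

The forecaster reasoned that two neutral partners would become a pair of opposite charges. It expected nothing around that pair to support the separation, which should push the barrier up. The forecaster thought the methyl group and the two ring methylene groups on N7 would also hamper the approach of the benzyl group. The forecaster assumed that contacts holding the partners together would have to be given up at the transition state. On the other side, the forecaster judged N7 to be a reasonably basic amine nitrogen. The forecaster expected bromide to be a good leaving group and the benzene ring to help the reacting carbon. It also thought the large substrate could give the departing bromide some electrostatic help. The forecaster inferred one figure for the barrier from these opposed effects. It expected the carbon-bromine bond to be stretched beyond its normal length, and it expected the forming nitrogen-carbon bond to remain long.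

Both energies and geometries were computed with OrbMol v2 (a neural network potential). Numbers mean gas-phase free energy (298 K and 1 atm, low modes treated after Grimme), measured from the partners' complex, except where stated.

The calculation returns a barrier of 28.3 kcal/mol. The blind guess of 21.0 kcal/mol for the barrier lies 7.3 kcal/mol under the calculated value. The path was followed from one starting conformer.

Next come the two bonds that change. Charges and Wiberg bond orders were taken from GFN2-xTB. The picture of the saddle point shows N7-C2 with a bond order of 0.34 in the transition state and C2-Br3 with a bond order of 0.45.

Now the breaking bond, with the reactant and the saddle point set side by side. The reactant has C2-Br3 of length 1.96 Å at the reactant end, and the saddle point has C2-Br3 measuring 2.58 Å at the saddle point. The guess of 2.45 Å for C2-Br3 is 0.13 Å shorter than the calculated value.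

Then the forming bond, with the product and the saddle point set side by side. The product has N7-C2 of length 1.53 Å at the path's end, and the saddle point has an N7-C2 distance of 2.02 Å in the transition structure. The forecast of 2.15 Å for N7-C2 is 0.13 Å longer than the calculated value. The potential was fitted to ωB97M-V/def2-TZVPD.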